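Let us start with what sits on the reacting atoms. In `N#CC[C:9]#[N+:8][S-:7]` we see S7 at one end with no substituent at all, N8 in the middle, and C9 at the other end carrying a cyanomethyl group. In `CC[CH:6]=[C:5](C)C` the double bond joins C5 and C6. C5 carries two methyl groups, and C6 carries an ethyl group and one hydrogen.

Now we write the two partners side by side on the board. Each way of joining them pairs one alkene carbon with C9 and the other with S7, and we have two ways to draw that. On the methyl-bearing carbon at carbon path, C9-C5 and S7-C6 form, giving `CC[C@H:6]1[S:7][N:8]=[C:9](CC#N)[C:5]1(C)C`. On the methyl-bearing carbon at sulfur path, C9-C6 and S7-C5 form, giving `CC[C@@H:6]1[C:9](CC#N)=[N:8][S:7][C:5]1(C)C`. In both, C5-C6 drops to a single bond, and C9-N8 drops from a triple to a double bond. Each product holds a five-membered ring.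

Which fork should we take? The forecaster reasoned that the cyanomethyl arm on C9 would be accommodated over C6 much better than over the two methyls on C5. It reasoned that an unsubstituted S7 would tolerate C5 far better. The forecaster argued that the alkene would be the donor and C9 the acceptor. It thought that the highest occupied orbital of the alkene would concentrate on C6, and that the strongest new interaction would be C9 with C6. It thought that C5 would be the carbon better able to carry positive character. The forecaster expected that the methyl-bearing carbon at sulfur path would have the lower barrier.

Now to the energies: barriers are counted from the separated molecules; unless something else is named they are given in electronic energy, in the gas phase, at ωB97M-V/def2-TZVP//B3LYP-D3(BJ)/def2-SVP. On the two barriers, the blind forecast that the methyl-bearing carbon at sulfur path would have the lower barrier does not hold: the barrier in electronic energy above the separated molecules at ωB97M-V/def2-TZVP//B3LYP-D3(BJ)/def2-SVP in the gas phase on the methyl-bearing carbon at sulfur path, 8.9 kcal/mol, and that on the methyl-bearing carbon at carbon path, 8.9 kcal/mol, are about the same.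

Let us go to the transition states themselves. For what comes next, bond orders are Wiberg bond orders in the IAO basis, at B3LYP-D3(BJ)/def2-SVP. On the methyl-bearing carbon at carbon path the saddle point shows lengths of 2.28 Å for C9-C5 and 2.86 Å for S7-C6 at the transition state of the methyl-bearing carbon at carbon path. C9-C5 stands at 27% of its change in bond order, and S7-C6 stands at 23% of its change in bond order.

Now we draw the other saddle point, the one where C9 meets C6. The methyl-bearing carbon at sulfur path has lengths of 2.23 Å for C9-C6 and 2.94 Å for S7-C5 at the transition state of the methyl-bearing carbon at sulfur path. C9-C6 stands at 29% of its change in bond order, and S7-C5 stands at 21% of its change in bond order.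

We put the two climbs next to each other on the board, and the barrier in electronic energy above the separated molecules at ωB97M-V/def2-TZVP//B3LYP-D3(BJ)/def2-SVP in the gas phase of the methyl-bearing carbon at carbon path and that of the methyl-bearing carbon at sulfur path lie 0.0 kcal/mol apart, which counts as about the same. The methyl-bearing carbon at sulfur path and the methyl-bearing carbon at carbon path lie too close to name a winner.

As for where the two saddle points stand along their paths, the transition state is early in both paths.

Next we look at the two products. The reaction energy in electronic energy between the separate, relaxed molecules of the two sides at ωB97M-V/def2-TZVP//B3LYP-D3(BJ)/def2-SVP in the gas phase on the methyl-bearing carbon at sulfur path, -58.5 kcal/mol, and that on the methyl-bearing carbon at carbon path, -58.9 kcal/mol, are about the same.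

Finally, we return to the barriers: the barrier in electronic energy above the separated molecules at B3LYP-D3(BJ)/def2-SVP in the gas phase on the methyl-bearing carbon at sulfur path, 3.6 kcal/mol, and that on the methyl-bearing carbon at carbon path, 3.8 kcal/mol, are about the same.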